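Which bonds have to be made and broken in `C[N+:9](=[CH2:1])[N-:8]C(=O)C(F)(F)F.CC[C:5]#[CH:2]>>CC[C:5]1=[CH:2][CH2:1][N:9](C)[N:8]1C(=O)C(F)(F)F`? Two bonds have to be made: C1-C2 and N8-C5. The drawing shows no bond lost outright, yet C1-N9 drops to a single bond, and C2-C5, drawn triple in the alkyne, stands double in the product. What do the atoms carry? N9 bears the methyl group and a formal positive charge, N8 bears the trifluoroacetyl group and a formal negative charge, C5 bears the ethyl group, and C2 bears a hydrogen. Read round the product, C5, C2, C1, N9 and N8 make a five-membered ring, and the formal charges are gone.

The step drawn here, read from left to right, is a 1,3-dipolar cycloaddition of an azomethine imine to an alkyne.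

What has to be known before any height for this step can be weighed? First, where the structures came from: the saddle point and the minima on both sides were optimised at B3LYP-D3(BJ)/def2-SVP, and every other level met below is a single point on those structures. Three questions then stand open. How high is the saddle point at the level that located it? What is the reaction energy there? How far does each figure differ at the other levels?

Unless something else is named, barriers are counted from the separated molecules and given in electronic energy, in the gas phase, at B3LYP-D3(BJ)/def2-SVP.

For the climb to the saddle point, the calculation gives a barrier of 4.5 kcal/mol at B3LYP-D3(BJ)/def2-SVP in the gas phase, in electronic energy, above the separated molecules. For the whole passage to `CCC1=CCN(C)N1C(=O)C(F)(F)F`, there is a reaction energy of -62.3 kcal/mol at B3LYP-D3(BJ)/def2-SVP in the gas phase, in electronic energy, between the separate, relaxed molecules of the two sides.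

One level has now spoken, and a sceptic asks for the next. How high is the saddle point at another level? On the same geometries, the calculation yields a barrier of 3.6 kcal/mol at PBE0-D3(BJ)/def2-SVP//B3LYP-D3(BJ)/def2-SVP in the gas phase, in electronic energy, above the separated molecules. And the whole passage? Here stands a reaction energy of -71.1 kcal/mol at PBE0-D3(BJ)/def2-SVP//B3LYP-D3(BJ)/def2-SVP in the gas phase, in electronic energy, between the separate, relaxed molecules of the two sides. What separates this barrier from the starting figure? With B3LYP-D3(BJ)/def2-SVP as the reference, PBE0-D3(BJ)/def2-SVP//B3LYP-D3(BJ)/def2-SVP moves the barrier, counted from the separated molecules, by no more than 0.9 kcal/mol, in electronic energy in the gas phase: the two values count as about the same.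

What height does the next level assign? On those geometries comes a barrier of 11.2 kcal/mol at M06-2X/def2-TZVP//B3LYP-D3(BJ)/def2-SVP in the gas phase, in electronic energy, above the separated molecules. For the passage to the ring, the figure is a reaction energy of -56.9 kcal/mol at M06-2X/def2-TZVP//B3LYP-D3(BJ)/def2-SVP in the gas phase, in electronic energy, between the separate, relaxed molecules of the two sides. Set beside the starting figure, how does the barrier stand? With B3LYP-D3(BJ)/def2-SVP as the reference, M06-2X/def2-TZVP//B3LYP-D3(BJ)/def2-SVP gives a barrier, counted from the separated molecules, that is 6.7 kcal/mol higher, in electronic energy in the gas phase.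

And what does the saddle point come to at the last level? On the same geometries stands a barrier of 9.8 kcal/mol at ωB97X-D/6-311+G(d,p)//B3LYP-D3(BJ)/def2-SVP in the gas phase, in electronic energy, above the separated molecules. The passage to the ring carries a reaction energy of -60.6 kcal/mol at ωB97X-D/6-311+G(d,p)//B3LYP-D3(BJ)/def2-SVP in the gas phase, in electronic energy, between the separate, relaxed molecules of the two sides. One measure is left to take, the distance from the starting figure: with B3LYP-D3(BJ)/def2-SVP as the reference, ωB97X-D/6-311+G(d,p)//B3LYP-D3(BJ)/def2-SVP gives a barrier, counted from the separated molecules, that is 5.3 kcal/mol higher, in electronic energy in the gas phase.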